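Fluorine and a pyridine ring sit on one and the same carbon in the starting material of `O=[C:9]1[CH:5]=[CH:8][C@@:6]1(F)c1cccnc1>>O=[C:9]=[CH:5]/[CH:8]=[C:6](/F)c1cccnc1`. That carbon is C6, and it carries no hydrogen. Its four neighbours are the fluorine, the pyridine ring, the carbonyl carbon C9 and the alkene carbon C8, so C6 has four different groups on it, and the drawing gives it a fixed configuration. The pyridine ring is joined to C6 through a carbon separated from the ring nitrogen by one ring carbon. C9 carries the carbonyl oxygen and sits next to C6 on one side and C5 on the other. C5 and C8 each carry one hydrogen and share the ring double bond. C5 stands next to the carbonyl carbon, and C8 stands next to the carbon that bears the fluorine and the pyridine ring. The ring of `O=[C:9]1[CH:5]=[CH:8][C@@:6]1(F)c1cccnc1` has four members: C9, C5, C8 and C6.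

As drawn, from left to right, this step is an electrocyclic ring opening of a cyclobutenone to a vinylketene.

On the drawing of `O=[C:9]=[CH:5]/[CH:8]=[C:6](/F)c1cccnc1`, the ring of four is gone, and an open chain runs from the oxygen through C9, C5 and C8 to C6. Going through the drawings bond by bond, I find one bond lost: C9-C6 breaks. Each of the atoms in this chain keeps the neighbours it had, apart from that one broken link, and the step joins no pair of atoms that were apart in the reactant. The rest is a shift of double bonds along the chain. C9-C5 rises to a double bond. C8-C6 rises to a double bond. C5-C8 drops to a single bond. C9 now has two double bonds, one to the oxygen and one to C5. C6 now has three neighbours, so the stereocentre of the reactant is gone and C6 is an alkene carbon. C5 and C8 each keep their one hydrogen. The fluorine and the pyridine ring stay on C6 from one end of the step to the other.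

Counted from the minimum at the reactant end of the path, the energies are electronic, at B3LYP-D3(BJ)/def2-SVP in the gas phase; how far a bond has come is measured by the share made of its change in Wiberg bond order from end to end of the path. 21.9 kcal/mol up to the saddle point, -8.0 kcal/mol from end to end of the path. The saddle point in numbers: C9-C6 2.12 Å (bond order 0.37). There the breaking bond has come 60% of its way; in its class, 632 steps computed alike, the median is 59% and eight of ten lie between 56% and 63%: this step lies inside that span. Cut in two at their median reaction energy, -1.5 kcal/mol, these steps part so: the half with the lower reaction energies has its saddle points at a median of 58%, the other half at 60%: in this class the bonds have come less far at the saddle points of the steps with the lower reaction energies; this step is of the half with the lower reaction energies. Three classes, computed alike and ordered by their median reaction energies, each with that median and, behind it, the median of how far the bonds have come at its saddle points: a 1,3-dipolar cycloaddition of a diazo compound to an alkyne, 233 steps: -44.0 kcal/mol, 27%; a transfer of two hydrogens from an amine borane to an imine, 36 steps: -19.1 kcal/mol, 38%; this step's class, 632 steps: -1.5 kcal/mol, 59%. In this step's class the bonds have come within 4 points of the class's median in eight of ten or more of the steps: so much to allow for on a next step of the class; less far the lower that next step's reaction energy.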